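Two bonds change hands in `C[C:6](C)([OH:3])/[C:4](O)=[CH:2]/N>>C[C:6](C)=[C:4](O)[C@@H:2](N)[OH:3]`. The reactant as drawn is an enol that carries an amino group on its alkene end and a tertiary alcohol next to the enol carbon. In the product the hydroxyl group sits on the carbon that bears the amino group, and the double bond lies toward the carbon with the two methyl groups. C2-O3 forms and C6-O3 breaks, and the reacting atoms close a ring of four atoms at the transition state.

The IAO charges on the labelled atoms, at B3LYP-D3(BJ)/def2-SVP, in e, each at the reactant end of the path, at the transition state and at the product end: C2 -0.07, 0.10, 0.19; C4 0.09, 0.10, 0.19; C6 0.23, 0.15, -0.07; O3 -0.54, -0.82, -0.56. O3 is the oxygen of the migrating hydroxyl group, bonded to the dimethyl carbon on the reactant side and to the amino carbon on the product side; at the transition state O3 is more negative than at the reactant end of the path, by 0.28 e, and than at the product end, by 0.26 e. C2 is the alkene carbon that holds the amino group and one hydrogen, and among the labelled atoms C2 has become more positive by 0.17 e on the way to the transition state, more than any other.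

Bond by bond, the Wiberg order (IAO basis, at B3LYP-D3(BJ)/def2-SVP) at the reactant end of the path, the transition state, the product end: C2-O3 0.01, 0.28, 0.92; C6-O3 0.95, 0.28, 0.01; C4-C2 1.74, 1.27, 0.97; C6-C4 0.96, 1.45, 1.76. C6-O3 is the bond from the carbon with two methyl groups to the hydroxyl oxygen, and C2-O3 joins that oxygen to the amino carbon; among the bonds that form or break the one furthest along at the transition state is C6-O3, which breaks, at 72% of its change in bond order; the one least far along is C2-O3, which forms, at 30%. The transition state has a single imaginary frequency of 424i cm-1; of the stretching of the two forming and breaking bonds in that mode C6-O3 makes up the largest share, 60%. Reactant end of the path, transition state, product end: in that order, the sum of the Wiberg orders of the changing bonds that end at one atom: O3 (C2-O3 and C6-O3): 0.96, 0.56, 0.93, the transition state's the lowest of the three; C2 (C2-O3 and C4-C2): 1.75, 1.55, 1.89, the transition state's the lowest of the three. Where a labelled atom with two or more changing bonds is more negative at the transition state than at either end of the path, the sum of these bonds' orders is lowest at the transition state, by 0.10 or more against both ends, in 95 of every 100 such atoms in the steps computed for this set as this one was, neither lowest nor highest by that much in 5, and highest in 0; O3 belongs to the 95 with the lowest sum at the transition state. For the passage of the hydroxyl group across the three-carbon chain the calculation gives a barrier in electronic energy above the minimum at the reactant end of the path at ωB97M-V/def2-TZVP//B3LYP-D3(BJ)/def2-SVP in the gas phase that comes to 56.9 kcal/mol.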